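Look at the groups around the reacting atoms in `CC/[CH:4]=[N+:9](/C)[O-:5].CC/[CH:3]=[CH:7]/C=O>>CC[C@@H:4]1[N:9](C)[O:5][C@@H:3](CC)[C@@H:7]1C=O`. C4 carries an ethyl group and is double-bonded to N9. N9 carries a methyl group and O5, with the formal positive charge on N9 and the formal negative charge on O5. In the other molecule, C3 carries an ethyl group, and C7, at the other end of the double bond, carries the formyl group. Which atoms meet? C4 meets C7 and O5 meets C3, so C4-C7 and O5-C3 are the new bonds, and a five-membered ring closes through N9. C4-N9 drops to a single bond, and C7-C3 drops to a single bond.

As drawn, from left to right, this step is a 1,3-dipolar cycloaddition of a nitrone to an alkene.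

The saddle point found here is exo, with the formyl group s-trans to the reacting C7-C3 double bond, and its reacting atoms form a ring of five atoms. It was optimised at B3LYP-D3(BJ)/def2-SVP, along with the minima on both sides, and every other level you meet today is a single point on those structures. So two questions are open. How high is the barrier, and how far does its number differ from level to level?

What follows is electronic energy at B3LYP-D3(BJ)/def2-SVP in the gas phase, with each barrier counted from the separated molecules, wherever nothing else is named. On that footing, the calculation gives a barrier of 7.0 kcal/mol at B3LYP-D3(BJ)/def2-SVP in the gas phase, in electronic energy, above the separated molecules. Alongside it stands a -24.4 kcal/mol reaction energy at B3LYP-D3(BJ)/def2-SVP in the gas phase, in electronic energy, between the separate, relaxed molecules of the two sides.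

What happens when you change the basis set alone? You reach a barrier of 6.1 kcal/mol at B3LYP-D3(BJ)/6-31G(d)//B3LYP-D3(BJ)/def2-SVP in the gas phase, in electronic energy, above the separated molecules. That single point also yields a -25.6 kcal/mol reaction energy at B3LYP-D3(BJ)/6-31G(d)//B3LYP-D3(BJ)/def2-SVP in the gas phase, in electronic energy, between the separate, relaxed molecules of the two sides. Set against B3LYP-D3(BJ)/def2-SVP, B3LYP-D3(BJ)/6-31G(d)//B3LYP-D3(BJ)/def2-SVP moves the barrier, counted from the separated molecules, by 0.9 kcal/mol: the two values count as about the same; both barriers are in electronic energy in the gas phase.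

Another level with that basis set brings a barrier of 15.6 kcal/mol at B3LYP/6-31G(d)//B3LYP-D3(BJ)/def2-SVP in the gas phase, in electronic energy, above the separated molecules. Its companion is a -16.3 kcal/mol reaction energy at B3LYP/6-31G(d)//B3LYP-D3(BJ)/def2-SVP in the gas phase, in electronic energy, between the separate, relaxed molecules of the two sides. Set against B3LYP-D3(BJ)/def2-SVP, B3LYP/6-31G(d)//B3LYP-D3(BJ)/def2-SVP raises the barrier, counted from the separated molecules, by 8.6 kcal/mol; both barriers are in electronic energy in the gas phase.

Now return to the functional of the geometry's own level and take a new basis set. There you find a barrier of 12.2 kcal/mol at B3LYP-D3(BJ)/def2-TZVP//B3LYP-D3(BJ)/def2-SVP in the gas phase, in electronic energy, above the separated molecules. Beside it comes a -15.9 kcal/mol reaction energy at B3LYP-D3(BJ)/def2-TZVP//B3LYP-D3(BJ)/def2-SVP in the gas phase, in electronic energy, between the separate, relaxed molecules of the two sides. Set against B3LYP-D3(BJ)/def2-SVP, B3LYP-D3(BJ)/def2-TZVP//B3LYP-D3(BJ)/def2-SVP raises the barrier, counted from the separated molecules, by 5.2 kcal/mol; both barriers are in electronic energy in the gas phase.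

What do two other functionals give with that basis set? One answer is a barrier of 12.4 kcal/mol at M06-2X/def2-TZVP//B3LYP-D3(BJ)/def2-SVP in the gas phase, in electronic energy, above the separated molecules, paired with a -26.3 kcal/mol reaction energy at M06-2X/def2-TZVP//B3LYP-D3(BJ)/def2-SVP in the gas phase, in electronic energy, between the separate, relaxed molecules of the two sides. Set against B3LYP-D3(BJ)/def2-SVP, M06-2X/def2-TZVP//B3LYP-D3(BJ)/def2-SVP raises the barrier, counted from the separated molecules, by 5.4 kcal/mol; both barriers are in electronic energy in the gas phase.

The remaining answer is a barrier of 10.1 kcal/mol at PBE0-D3(BJ)/def2-TZVP//B3LYP-D3(BJ)/def2-SVP in the gas phase, in electronic energy, above the separated molecules, paired with a -24.9 kcal/mol reaction energy at PBE0-D3(BJ)/def2-TZVP//B3LYP-D3(BJ)/def2-SVP in the gas phase, in electronic energy, between the separate, relaxed molecules of the two sides. Set against B3LYP-D3(BJ)/def2-SVP, PBE0-D3(BJ)/def2-TZVP//B3LYP-D3(BJ)/def2-SVP raises the barrier, counted from the separated molecules, by 3.1 kcal/mol; both barriers are in electronic energy in the gas phase.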